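`C1CC[C:6]([CH3:3])([N+:8](=[O:7])[O-:5])C1`

Bond H3-O5 forms, and H3-C3 and C6-N8 break, in the reaction as drawn: `C1CC[C:6]([CH3:3])([N+:8](=[O:7])[O-:5])C1>>C1CC[C:6](=[CH2:3])C1.[N:8](=[O:7])[OH:5]`. The step drawn here, read from left to right, is a five-centre loss of nitrous acid from a nitroalkane. The reactant `[CH3:3][C:6]1([N+:8](=[O:7])[O-:5])CCCC1` is built on a ring of five carbon atoms, and one of these ring atoms, C6, holds no hydrogen. C6 carries a methyl group, whose carbon is C3, and a nitro group, whose nitrogen is N8. The two remaining neighbours of C6 are ring methylene carbons, each with two hydrogens, and none of these hydrogens takes part in the step as drawn. H3 is one of the three hydrogens on C3. N8 carries a formal positive charge and is joined to O7 by a double bond and to O5 by a single bond; O5 carries the formal negative charge. As drawn, O5 and C3 share no bond: the connection between them runs through N8 and C6, and the atoms H3, C3, C6, N8 and O5 form an open chain in the reactant. The remaining change lies between the two carbons: C3-C6 rises to a double bond. This gives `[CH2:3]=[C:6]1CCCC1`, in which the ring of five carbons is still present, C6 bears an exocyclic methylene group and C3 holds two hydrogens. The second product, `[O:7]=[N:8][OH:5]`, is a neutral molecule: N8 bears no formal charge, it is joined to O7 by a double bond and to O5 by a single bond, and O5 now bears the former H3. Counted from the reactant at its lowest located minimum; in this class one molecule passes through the saddle point; all at B3LYP-D3(BJ)/def2-SVP in the gas phase, the geometries and harmonic frequencies too. Zero-point energy is what a molecule's vibrations keep at absolute zero; a barrier takes in its change from starting point to saddle point. This reaction's barrier: 41.8 kcal/mol in electronic energy, 36.8 kcal/mol with zero-point energy; the correction is -5.0 kcal/mol. In the 37 reactions counted for this class the median correction is -5.3 kcal/mol, four in five from -5.4 kcal/mol to -4.9 kcal/mol. A margin of 0.4 kcal/mol around the electronic barrier less 5.3 kcal/mol took in at least four in five of these reactions: keep it for a further reaction. What the median correction gives here, 36.5 kcal/mol, misses the computed 36.8 kcal/mol by 0.3 kcal/mol: inside the margin.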